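Start with what sits around the reacting atoms in `C#C[C@@H]1[NH:9][C@@H:5]1C`. C5 is one carbon of a three-membered ring; it carries a methyl group and the hydrogen H5. Its direct ring neighbour is the nitrogen N9, which already holds one hydrogen of its own. The other ring carbon bears the ethynyl group and takes no part in the bond changes. In the product `C#C[C@@H]1[NH2+:9][C-:5]1C` the ring is still closed, but the former H5 now sits on N9, which is drawn with a positive charge, and C5 is drawn with a negative charge. So two bonds change: C5-H5 breaks and N9-H5 forms. With C5 and N9 directly joined, the reacting atoms make a ring of three atoms at the transition state.

What would one expect from the drawings alone? The forecaster reasoned that a product with separated charges should lie high above the neutral amine when nothing around it supports the charges. It thought that the methyl group on C5 would not help the negative carbon, and that the ethynyl group would be too remote to matter. The forecaster pictured a tight three-centre arrangement with an acute angle at the moving hydrogen, which it expected to be costly in itself. On the barrier it therefore expected a high value. The forecaster argued that so unfavourable a step should have a late transition state. It also reasoned that H5 would have to pull away from C5 before it could come within bonding distance of N9, so the breaking bond should lead. Finally, the forecaster held that one hydrogen moving over one saddle point should give a path in one stage.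

Now to the path itself. Two conventions are needed for it: barriers are counted from the minimum at the reactant end of the path; unless something else is named they are given in electronic energy, in the gas phase, at B3LYP-D3(BJ)/def2-SVP, and charges are IAO charges and bond orders are Wiberg bond orders in the IAO basis.

The place to look at the start is H5, still attached to its carbon, and the gap to nitrogen: 6% into the stretch of the path in which the bonds change, the electronic energy at B3LYP-D3(BJ)/def2-SVP in the gas phase stands at 48.4 kcal/mol above the minimum at the reactant end of the path; N9-H5 is 1.62 Å long (bond order 0.07), C5-H5 is 1.12 Å long (0.85).

Next, follow the same hydrogen to the top of the profile, where it stands between its two partners: 49% into that stretch the energy stands at 69.2 kcal/mol; N9-H5 is 1.19 Å long (bond order 0.51), C5-H5 is 1.38 Å long (0.39). As for where the saddle point lies, the transition state comes at 49% of the stretch of the path in which the bonds change. On the position: the blind forecast that the transition state would be late does not hold: judged by how far the bond changes have come, the transition state is central.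

How do the two bonds share the work? For the new bond, N9-H5 is half changed at 45% of the stretch of the path in which the bonds change; for the old one, C5-H5 is half changed at 43% of that stretch. On the sequence: the blind forecast that C5-H5 would change before N9-H5 along the path stays open: the calculation does not settle it. On the shape of the path: the forecast that the path would run in one stage holds: the path has a single stage.

That leaves the height of the climb. The calculation gives a 69.2 kcal/mol barrier in electronic energy above the minimum at the reactant end of the path at B3LYP-D3(BJ)/def2-SVP in the gas phase. With the second functional on the same geometries it gives a 68.5 kcal/mol barrier in electronic energy above the minimum at the reactant end of the path at ωB97M-V/def2-TZVP//B3LYP-D3(BJ)/def2-SVP in the gas phase. On the height: the blind forecast of 62.0 kcal/mol for the barrier in electronic energy above the minimum at the reactant end of the path at B3LYP-D3(BJ)/def2-SVP in the gas phase came out 7.2 kcal/mol too low.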